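What the forecaster could see in this case was the drawing of the step, the bonds that change, the level and the medium; what it could not see was any number of the calculation. The step as drawn is `CO[C:5]1=[C:8](OC)[C@H:9](C(C)(C)C)[C:1]1=O>>CO[C:5](/[C:8](OC)=[CH:9]/C(C)(C)C)=[C:1]=O`. The step drawn here, read from left to right, is an electrocyclic ring opening of a cyclobutenone to a vinylketene. The reactant is a four-membered ring. In that drawing C1 is the carbonyl carbon, C5 and C8 each carry a methoxy group and are joined by the ring double bond, and C9 carries a hydrogen and the tert-butyl group. Reading across the arrow, C1-C9 breaks, C5-C8 drops to a single bond, C8-C9 rises to a double bond and C1-C5 rises to a double bond, which leaves C1 doubly bonded to both C5 and its oxygen.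

The forecaster reasoned that C1-C9 would have to be largely broken before the new pi bonds were well formed. It argued that the product would gain no strong stabilisation relative to the ring. The forecaster expected the methoxy group on C5 to stabilise the forming ketene (a mistaken premise, since an alkoxy group on that carbon destabilises a ketene) and to lower the barrier somewhat. The tert-butyl group on C9 should not change the barrier much. The forecaster pictured C1-C9 at the saddle point as stretched past a normal single bond and not yet severed. It judged that the step should be close to thermoneutral, and that the transition state should therefore sit near the middle of the path.

Now the calculated path. On it, the path has a single stage. How high does the step climb? For the energies, the level is M06-2X/def2-TZVP//B3LYP-D3(BJ)/def2-SVP in the gas phase and the energies are given in electronic energy, unless something else is named; a barrier is counted from the minimum at the reactant end of the path. The calculation gives this step a barrier of 31.8 kcal/mol in electronic energy above the minimum at the reactant end of the path at M06-2X/def2-TZVP//B3LYP-D3(BJ)/def2-SVP in the gas phase. The blind forecast of 28.0 kcal/mol for the barrier in electronic energy above the minimum at the reactant end of the path at M06-2X/def2-TZVP//B3LYP-D3(BJ)/def2-SVP in the gas phase lies 3.8 kcal/mol under the calculated value. The step as a whole carries a 21.2 kcal/mol reaction energy in electronic energy between the minima at the two ends of the path at M06-2X/def2-TZVP//B3LYP-D3(BJ)/def2-SVP in the gas phase. At this level, the step is more uphill than the forecaster's guess of close to thermoneutral.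

How far does the bond that breaks stretch? The optimised structures have C1-C9 at 1.57 Å at the reactant end of the path and C1-C9 at 2.27 Å at the transition state. The forecast of 2.10 Å for C1-C9 is 0.17 Å shorter than the calculated value.

Charge and bonding come next, and for both, the charges are IAO charges and the bond orders are of Wiberg's kind, in the IAO basis, at B3LYP-D3(BJ)/def2-SVP. The two atoms of the breaking bond start from 0.33 e on C1 at the reactant end of the path and -0.15 e on C9. The same atoms carry 0.33 e on C1 at the transition state and -0.22 e on C9. The other ring bonds stand at a C1-C5 bond order of 1.38, a C8-C9 bond order of 1.36 and a C5-C8 bond order of 1.21. The breaking bond itself stands at a C1-C9 bond order of 0.33. C1-C9 has made 68% of its change in bond order. On the position of the saddle point along the path, the blind forecast that the transition state would be central does not hold: the saddle point is late.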